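Note to self: start with what sits on and next to the reacting atoms in `C/[N+:3]([O-:4])=[CH:6]/c1ccc(F)cc1.FC(F)(F)[C:7]#[CH:8]>>C[N:3]1[O:4][CH:8]=[C:7](C(F)(F)F)[C@@H:6]1c1ccc(F)cc1`.

The step drawn here, read from left to right, is a 1,3-dipolar cycloaddition of a nitrone to an alkyne.

On the nitrone, N3 carries a methyl group and a formal plus charge, O4 carries the formal minus charge, and C6 carries one hydrogen and a para-fluorophenyl group. On the alkyne, C7 carries the trifluoromethyl group and C8 is the terminal carbon with its hydrogen. Two bonds form in this step. C6-C7 joins the aryl-bearing carbon of the nitrone to the trifluoromethyl-bearing carbon of the alkyne. O4-C8 joins the nitrone oxygen to the terminal alkyne carbon. C6-N3 drops to a single bond. C7-C8, a triple bond in the alkyne, is drawn as a double bond in the product. The product ring has five atoms, in the sequence N3, O4, C8, C7, C6, and no formal charge remains on N3 or O4. C6 now has four different neighbours: hydrogen, the aryl group, N3 and C7. The product is drawn as one configuration at that centre.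

The geometries are those optimised in the gas phase, and a solvent model enters by single-point energies on them; a barrier is counted from the separated molecules; every barrier here is an electronic energy at B3LYP-D3(BJ)/def2-SVP. This step has a barrier of 4.7 kcal/mol in the gas phase and one of 6.4 kcal/mol in a conductor-like polarizable continuum model of toluene; the shift with the change of medium is +1.7 kcal/mol. With 474 steps of this class counted, the same change of medium shifts the barrier by +2.1 kcal/mol in the median, and by +1.3 kcal/mol to +2.7 kcal/mol in eight of ten; this step belongs to those counted and lies within that span. For a further step that belongs to this class, to get the barrier in the conductor-like model of toluene, add 2.1 kcal/mol to the one in the gas phase, plus or minus 0.8 kcal/mol (so far does the span reach from its median); such a margin leaves the continuum model's own error aside. This step's barrier by the rule is 4.7 kcal/mol plus 2.1 kcal/mol, which is 6.8 kcal/mol; the calculation in the conductor-like model of toluene gives 6.4 kcal/mol; the gap, 0.4 kcal/mol, lies inside the margin; the barrier in the gas phase, left as it is, lies 1.7 kcal/mol from the value computed in the conductor-like model of toluene.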